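`COC(=O)c1ccc([C:1]2=[CH:4][O:8][C:7]2(C)C)cc1>>COC(=O)c1ccc([C:1]([CH:4]=[O:8])=[C:7](C)C)cc1`

`C[C:7]1(C)[O:8][CH:4]=[C:1]1C1CCC1>>C[C:7](C)=[C:1](C1CCC1)[CH:4]=[O:8]`

As drawn, from left to right, either reaction is a four-electron ring opening of a 2H-oxete.

One group changes between the two structures: the group on C1. In the 4-(methoxycarbonyl)phenyl member it is a benzene ring with a methyl ester at the position opposite C1. In the cyclobutyl member it is a saturated cyclobutyl ring, attached through one of its carbons. The rest of the two starting materials is the same. Each is a four-membered ring of three carbons and one oxygen. C1 and C4 are joined by the ring double bond, C4 bears one hydrogen and is bonded to O8, O8 is bonded to C7, and C7, which bears two methyl groups, is bonded to C1.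

In both reactions O8-C7 breaks and the ring opens. No new bond forms between atoms that were apart. C4-C1 drops to a single bond, O8-C4 rises to a double bond, and C1-C7 rises to a double bond. The changed group sits directly on C1, an atom of both C4-C1 and C1-C7. The bond from C1 to that group is the same on both sides of the arrow. Each product is an open-chain unsaturated aldehyde: C4 and O8 make up the aldehyde group on C1, and C1 is double-bonded to C7, which keeps its two methyl groups.

At 1.0 kcal/mol or less a gap counts as too close to call; the barriers are told in electronic energy, all of them at B3LYP-D3(BJ)/def2-SVP; the zero of both barriers is the reactant at its lowest located minimum; no structure is optimised anew in the solvent model: the geometries are the gas-phase ones.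

In the gas phase, the 4-(methoxycarbonyl)phenyl member has a barrier of 24.0 kcal/mol and the cyclobutyl member one of 26.4 kcal/mol; between the two lies a gap of 2.4 kcal/mol, the 4-(methoxycarbonyl)phenyl member being the lower.

In a conductor-like polarizable continuum model of toluene the barrier is 22.8 kcal/mol for the 4-(methoxycarbonyl)phenyl member and 25.3 kcal/mol for the cyclobutyl member: the 4-(methoxycarbonyl)phenyl member has the lower one, by 2.5 kcal/mol.

From the gas phase to the conductor-like model of toluene the 4-(methoxycarbonyl)phenyl member's barrier moves by -1.2 kcal/mol and the cyclobutyl member's by -1.1 kcal/mol; the cyclobutyl member's barrier less the 4-(methoxycarbonyl)phenyl member's makes a gap of +2.4 kcal/mol before the change and of +2.5 kcal/mol after, a move of 0.1 kcal/mol.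

Across 368 counted pairs of 264 reactions in this class, the median size of a barrier's move is 1.0 kcal/mol, that of a gap's move 0.2 kcal/mol; 0.5 kcal/mol or less holds for eight of ten gaps; of the 296 pairs whose gap is called in the gas phase, the order is kept in the conductor-like model of toluene by 289, turned round by none and too close to call for 7; this pair is one of those counted.

Where a further pair of the class comes in, the estimate of the gap in the conductor-like model of toluene is the gap in the gas phase, to within 0.5 kcal/mol in eight cases of ten; the barriers themselves move at least twice as far: 1.0 kcal/mol in the median against 0.2 kcal/mol; none of these numbers says how accurate the continuum model is.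

For this pair the gap's move is 0.1 kcal/mol: within the 0.5 kcal/mol of eight in ten; and the order stands: the lower barrier is the 4-(methoxycarbonyl)phenyl member's in the gas phase and in the conductor-like model of toluene.

How often such an estimate holds was counted on some computed cases of the class; for further cases it may hold less often.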